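In the alcohol `[OH:3][CH2:8]C(F)F`, C8 carries the hydroxyl oxygen O3, the hydrogen H8 and a difluoromethyl group, and O3 carries H3. In the imine `C/[N:7]=[CH:9]/CCC#N`, N7 carries a methyl group, and C9, doubly bonded to N7, carries a chain of two methylene units that ends in a cyano group. The drawing holds no metal and no acid. The whole step reads `FC(F)[CH2:8][OH:3].C/[N:7]=[CH:9]/CCC#N>>FC(F)[CH:8]=[O:3].C[NH:7][CH2:9]CCC#N`.

The step drawn here, read from left to right, is an uncatalysed transfer of two hydrogens from an alcohol to an imine.

H8-C9 and H3-N7 form, and H8-C8 and O3-H3 break. C8-O3 rises to a double bond and C9-N7 drops to a single bond. On the right of the drawing, C8 is the carbon of an aldehyde and N7 the nitrogen of a secondary amine.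

The forecaster reasoned that H8 would leave C8 as a hydride and that H3 would leave O3 as a proton. The forecaster judged that a double transfer with no metal or acid to polarize the imine would be intrinsically costly. The forecaster argued that the difluoromethyl group next to C8 would hold H8 tightly. It expected H8-C8 to stretch substantially before the new bond to C9 gained much strength, and it concluded that H8-C8 would change ahead of H8-C9. The forecaster pictured both hydrogens in flight at one saddle point, and it inferred a single stage with a central transition state.

The setting, unless another is named: electronic energy, B3LYP-D3(BJ)/def2-SVP, the gas phase, with a barrier measured from the complex of the two partners. The bond orders are of Wiberg's kind, in the IAO basis.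

The atoms to watch along the path are H8 and H3. 26% of the way along the stretch of the path in which the bonds change, the electronic energy at B3LYP-D3(BJ)/def2-SVP in the gas phase lies 29.2 kcal/mol above the complex of the two partners; H8-C9 measures 1.69 Å (bond order 0.16), H3-N7 measures 1.27 Å (0.43), H8-C8 measures 1.17 Å (0.76), O3-H3 measures 1.22 Å (0.45).

Where does the transition state lie? 40% of the stretch of the path in which the bonds change lies before the transition state. For the height of that saddle point the calculation gives a barrier of 39.5 kcal/mol in electronic energy above the complex of the two partners at ωB97M-V/def2-TZVP//B3LYP-D3(BJ)/def2-SVP in the gas phase. Beside it stands a barrier of 32.8 kcal/mol in electronic energy above the complex of the two partners at B3LYP-D3(BJ)/def2-SVP in the gas phase. The blind forecast of 35.0 kcal/mol for the barrier in electronic energy above the complex of the two partners at B3LYP-D3(BJ)/def2-SVP in the gas phase lies 2.2 kcal/mol over the calculated value. Concerning the place of the saddle point, the blind forecast that the transition state would be central holds: the four forming and breaking bonds have made 52% of their change in bond order at the transition state, on average: by that measure (under 40% early, over 60% late) it is central; where it lies on the way, in per cent of the stretch, is another measure.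

Do the bonds change together or one after the other? Along the path O3-H3 changes before H8-C8, and along the path H3-N7 changes before H8-C8. For the hydrogen H8 on its own, the blind forecast that H8-C8 would change before H8-C9 along the path stays open: the calculation does not settle it. The forecast that the path would run in one stage holds: the path has a single stage.

Past the saddle point, the bonds to follow are H8-C9 and H3-N7 on the new side, and H8-C8 and O3-H3 on the old. 93% of the way along the stretch of the path in which the bonds change, the electronic energy at B3LYP-D3(BJ)/def2-SVP in the gas phase lies 16.0 kcal/mol above the complex of the two partners; H8-C9 measures 1.13 Å (bond order 0.84), H3-N7 measures 1.02 Å (0.87), H8-C8 measures 1.86 Å (0.08), O3-H3 measures 1.87 Å (0.04).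

From the point at 93% of that stretch the energy has 6.7 kcal/mol yet to fall to the minimum at the product end of the path. The calculation finds a reaction energy of 9.3 kcal/mol in electronic energy between the minima at the two ends of the path at B3LYP-D3(BJ)/def2-SVP in the gas phase.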